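`C[O:1][C:6]Cl.COC(OC)[SiH:2](C)C`

Look first at what sits on the reacting atoms. The carbene carbon C6 carries a chlorine and a methoxy group, joined through O1, and nothing else. The silicon Si2 carries two methyl groups, a carbon bearing two methoxy groups, and the hydrogen H2. The reaction as drawn is `C[O:1][C:6]Cl.COC(OC)[SiH:2](C)C>>COC(OC)[Si:2](C)(C)[C@H:6](Cl)[O:1]C`.

As drawn, from left to right, this step is an insertion of a singlet carbene into the Si-H bond of a hydrosilane.

In the drawn product C6 holds Si2, the former H2, the chlorine and O1, so the C6-Si2 bond forms, the C6-H2 bond forms and the Si2-H2 bond breaks. The saddle point and the minima on both sides were optimised at B3LYP-D3(BJ)/def2-SVP, and every other level here is a single point on those geometries. How high is the barrier for this step, and how far does that number differ from level to level? What does the reaction energy come to on each of them? Unless something else is named, an energy here is an electronic energy at B3LYP-D3(BJ)/def2-SVP in the gas phase and a barrier is counted from the separated molecules.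

Start with the shifts. Two levels that share a basis set come first.

From B3LYP-D3(BJ)/def2-SVP to B3LYP/6-31G(d)//B3LYP-D3(BJ)/def2-SVP the barrier, counted from the separated molecules, rises by 9.1 kcal/mol; both barriers are in electronic energy in the gas phase. The second of that pair is next.

From B3LYP-D3(BJ)/def2-SVP to B3LYP-D3(BJ)/6-31G(d)//B3LYP-D3(BJ)/def2-SVP the barrier, counted from the separated molecules, rises by 1.5 kcal/mol; both barriers are in electronic energy in the gas phase. Then comes another method, on two basis sets.

From B3LYP-D3(BJ)/def2-SVP to ωB97X-D/def2-SVP//B3LYP-D3(BJ)/def2-SVP the barrier, counted from the separated molecules, rises by 2.2 kcal/mol; both barriers are in electronic energy in the gas phase. Now its second basis set.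

From B3LYP-D3(BJ)/def2-SVP to ωB97X-D/6-311+G(d,p)//B3LYP-D3(BJ)/def2-SVP the barrier, counted from the separated molecules, rises by 4.4 kcal/mol; both barriers are in electronic energy in the gas phase. One last method remains, on that same basis set.

From B3LYP-D3(BJ)/def2-SVP to M06-2X/6-311+G(d,p)//B3LYP-D3(BJ)/def2-SVP the barrier, counted from the separated molecules, rises by 2.3 kcal/mol; both barriers are in electronic energy in the gas phase.

Now the barriers themselves, in the same order. The level of the geometry gives the step a barrier of 4.9 kcal/mol in electronic energy above the separated molecules at B3LYP-D3(BJ)/def2-SVP in the gas phase. The first single point brings a barrier of 14.0 kcal/mol in electronic energy above the separated molecules at B3LYP/6-31G(d)//B3LYP-D3(BJ)/def2-SVP in the gas phase. The second brings a barrier of 6.4 kcal/mol in electronic energy above the separated molecules at B3LYP-D3(BJ)/6-31G(d)//B3LYP-D3(BJ)/def2-SVP in the gas phase. The third pass over the same saddle point yields a barrier of 7.1 kcal/mol in electronic energy above the separated molecules at ωB97X-D/def2-SVP//B3LYP-D3(BJ)/def2-SVP in the gas phase. Next stands a barrier of 9.3 kcal/mol in electronic energy above the separated molecules at ωB97X-D/6-311+G(d,p)//B3LYP-D3(BJ)/def2-SVP in the gas phase. The last entry for this saddle point is a barrier of 7.2 kcal/mol in electronic energy above the separated molecules at M06-2X/6-311+G(d,p)//B3LYP-D3(BJ)/def2-SVP in the gas phase.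

That leaves the other end of the path, the silane product with its new carbon centre carrying chlorine, methoxy, hydrogen and silicon. The calculation assigns the step a reaction energy of -66.5 kcal/mol in electronic energy between the separate, relaxed molecules of the two sides at B3LYP-D3(BJ)/def2-SVP in the gas phase. The first single point brings a reaction energy of -58.6 kcal/mol in electronic energy between the separate, relaxed molecules of the two sides at B3LYP/6-31G(d)//B3LYP-D3(BJ)/def2-SVP in the gas phase. The second brings a reaction energy of -65.1 kcal/mol in electronic energy between the separate, relaxed molecules of the two sides at B3LYP-D3(BJ)/6-31G(d)//B3LYP-D3(BJ)/def2-SVP in the gas phase. The third yields a reaction energy of -68.1 kcal/mol in electronic energy between the separate, relaxed molecules of the two sides at ωB97X-D/def2-SVP//B3LYP-D3(BJ)/def2-SVP in the gas phase. Next stands a reaction energy of -65.4 kcal/mol in electronic energy between the separate, relaxed molecules of the two sides at ωB97X-D/6-311+G(d,p)//B3LYP-D3(BJ)/def2-SVP in the gas phase. The last entry is a reaction energy of -66.4 kcal/mol in electronic energy between the separate, relaxed molecules of the two sides at M06-2X/6-311+G(d,p)//B3LYP-D3(BJ)/def2-SVP in the gas phase.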